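The bonds to read off `N#Cc1ccc([C:2]2=[C:5](C(F)(F)F)[CH2:1][N:3]=[N:8][CH2:4]2)cc1>>N#Cc1ccc([C:2]([C:5](C(F)(F)F)=[CH2:1])=[CH2:4])cc1.[N:3]#[N:8]` are C1-N3 and C4-N8, and both break. As drawn, from left to right, this step is a retro-Diels-Alder loss of dinitrogen from a 3,6-dihydropyridazine to a diene.

One molecule goes in, two come out, and no reagent appears on either side of the arrow. The reactant is a six-membered ring of four carbons and two nitrogens, running C2, C5, C1, N3, N8, C4 and back to C2. N8-N3 is drawn as a double bond, and each of its nitrogens has one carbon neighbour: N3 is joined to C1, N8 to C4. Both of those carbons are methylene carbons with two hydrogens each and no substituent. C5-C2 is the ring's carbon-carbon double bond. C5 bears a trifluoromethyl group. C2 bears a benzene ring with a cyano group in the para position.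

One product is dinitrogen, built from N3 and N8 alone. N8-N3 rises to a triple bond, and neither nitrogen has a carbon neighbour any more. The other product is an open-chain diene, with its four reacting carbons in a row as C1, C5, C2, C4. C1-C5 rises to a double bond, and C2-C4 rises to a double bond. C5-C2 drops to a single bond. C1 and C4 are now the two methylene ends of the diene, with C5 and C2 as its inner carbons.

Barriers are told in electronic energy, at B3LYP-D3(BJ)/def2-SVP; nothing was optimised in a solvent model: the gas-phase geometries are kept, and the energy in such a model is computed on them as they are; every barrier is taken from the reactant at its lowest located minimum. This step has a barrier of 10.3 kcal/mol in the gas phase and one of 12.1 kcal/mol in a conductor-like polarizable continuum model of acetonitrile; the shift with the change of medium is +1.8 kcal/mol. Across the 345 steps counted in this class, the shift of the barrier has +1.9 kcal/mol as its median and +0.8 kcal/mol to +2.3 kcal/mol as the span of eight in ten; this step belongs to those counted and lies within that span. Turning to a further step of this class, add 1.9 kcal/mol to the value in the gas phase, and the result estimates that step's barrier in the conductor-like model of acetonitrile, in most cases within 1.1 kcal/mol (so far does the span reach from its median); such a margin leaves the continuum model's own error aside; the margin of this class is larger than half of its median shift (1.1 kcal/mol against 1.9 kcal/mol): in eight of ten counted steps the barrier shifts the same way, by +0.8 kcal/mol at one end and +2.3 kcal/mol at the other. This step's barrier by the rule is 10.3 kcal/mol plus 1.9 kcal/mol, which is 12.2 kcal/mol; the calculation in the conductor-like model of acetonitrile gives 12.1 kcal/mol, so that 0.1 kcal/mol lies between the two, inside the margin; without the 1.9 kcal/mol of the rule the gap is 1.8 kcal/mol.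

How often such an estimate holds was counted on some computed cases of the class; for further cases it may hold less often.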